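`CC(=O)[c:3]1[c:6]([O:2][CH2:8][CH:9]=[CH2:10])cc[cH:5][cH:11]1`

Let me start with the bonds. C3-C10 forms. O2-C8 breaks. That is the whole list of bonds made and lost, and I hold on to it.

The starting molecule is `C=CCOc1ccccc1C(C)=O`, with labels `CC(=O)[c:3]1[c:6]([O:2][CH2:8][CH:9]=[CH2:10])cc[cH:5][cH:11]1`. I read it slowly. O2 sits on ring carbon C6 and carries the allyl chain, C8 then C9 then C10. C3 is the ring neighbour of C6 and bears the acetyl group. The product is `C=CC[C@@]1(C(C)=O)C=CC=CC1=O`, with labels `CC(=O)[C@@:3]1([CH2:10][CH:9]=[CH2:8])[C:6](=[O:2])C=C[CH:5]=[CH:11]1`. There C3 holds four carbon partners, the acetyl group and C10 among them. C6-O2 rises to a double bond. C8-C9 rises to a double bond. C9-C10 drops to a single bond. The allyl chain has turned end for end.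

I count the atoms that pass the change along: O2, C8, C9, C10, C3, C6. Six atoms form a ring at the transition state, and its shape is a chair. C5 and C11 lie outside that ring.

Now my questions. Where on the path does the transition state lie? Do C3-C10 and O2-C8 change together or one after the other? How high is the top? Where do the atoms stand near the product end?

I need conventions to go on. For the energies, the level is B3LYP-D3(BJ)/def2-SVP in the gas phase and the energies are given in electronic energy, unless something else is named; a barrier is counted from the minimum at the reactant end of the path. For the bonds, the bond orders are of Wiberg's kind, in the IAO basis.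

I go to the top of the path and look at the two ends of the allyl chain, C10 facing C3 and C8 facing O2. In the calculation, at 52% of the stretch of the path in which the bonds change the electronic energy at B3LYP-D3(BJ)/def2-SVP in the gas phase is 31.9 kcal/mol above the minimum at the reactant end of the path, with C3-C10 at 2.25 Å (bond order 0.33), O2-C8 at 2.20 Å (0.25). I note both distances and both bond orders side by side and move on.

This point is the saddle point itself: the transition state lies at 52% of the stretch of the path in which the bonds change.

The height, then. The climb comes out as a 31.9 kcal/mol barrier in electronic energy above the minimum at the reactant end of the path at B3LYP-D3(BJ)/def2-SVP in the gas phase. On the same geometries, the second treatment yields a 37.0 kcal/mol barrier in electronic energy above the minimum at the reactant end of the path at ωB97M-V/def2-TZVP//B3LYP-D3(BJ)/def2-SVP in the gas phase.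

Next I walk toward the product end. What I want to see there is C10 at C3, and the gap between O2 and C8. Computed for that region, at 98% of the stretch of the path in which the bonds change the electronic energy at B3LYP-D3(BJ)/def2-SVP in the gas phase is 19.2 kcal/mol above the minimum at the reactant end of the path, with C3-C10 at 1.64 Å (bond order 0.85), O2-C8 at 2.62 Å (0.03).

One question is still open, the sequence of the two bonds. I let the bond orders along the whole path decide it. As for the sequence, along the path O2-C8 changes before C3-C10.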